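`CC[CH:1]=[N+:3]=[N-:2].C[CH:9]=[S:6]`

An ethyl group and one hydrogen sit on C1 of `CC[CH:1]=[N+:3]=[N-:2]`, the carbon end of the diazo unit. N3 is the central nitrogen, with a formal positive charge, and N2 the terminal nitrogen, with a formal negative charge. A methyl group and one hydrogen sit on C9 of `C[CH:9]=[S:6]`, and C9 is doubly bonded to S6. The reaction as drawn is `CC[CH:1]=[N+:3]=[N-:2].C[CH:9]=[S:6]>>CC[C@H:1]1[N:3]=[N:2][C@@H:9](C)[S:6]1`.

As drawn, from left to right, this step is a 1,3-dipolar cycloaddition of a diazo compound to a thiocarbonyl group.

What stands on the product side? One neutral molecule, `CC[C@H:1]1[N:3]=[N:2][C@@H:9](C)[S:6]1`, with a ring of five atoms: C1, N3, N2, C9 and S6. N3 and N2 are joined by a double bond. C1 and C9 are both drawn as stereocentres.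

Which bonds are new? C1-S6 forms, and N2-C9 forms.

What is gone from the left side? C1-N3 drops to a single bond, and S6-C9 drops to a single bond. The two formal charges are gone as well.

Each reaction energy is taken between the separate, relaxed molecules of the two sides; both levels are run on one set of geometries, from B3LYP-D3(BJ)/def2-SVP; all energies are electronic energies in the gas phase.

This step's reaction energy reads -28.7 kcal/mol at B3LYP/def2-SVP and -36.4 kcal/mol at B3LYP-D3(BJ)/def2-SVP; the shift is -7.7 kcal/mol.

For this class (71 counted steps), shifts run from -9.5 kcal/mol to -6.2 kcal/mol in eight cases of ten, with a median of -8.1 kcal/mol; this step is among those counted and lies inside that span.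

Given a further step of the class, its reaction energy at B3LYP/def2-SVP less 8.1 kcal/mol stands for the one at B3LYP-D3(BJ)/def2-SVP, usually to within 1.9 kcal/mol, that span's farthest reach from its median; it is the shift's spread that the margin measures: how near either level comes to the true value is another matter.

Applied to this step, the rule turns -28.7 kcal/mol into -36.8 kcal/mol (less 8.1 kcal/mol); the calculation at B3LYP-D3(BJ)/def2-SVP has -36.4 kcal/mol; 0.4 kcal/mol apart, inside the margin.

How often such an estimate holds was counted on some computed cases of the class; for further cases it may hold less often.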